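What could the forecaster see, and what could it not? It was shown the structures, the bonds that change, the level, the medium and the question, and it was shown no number of the calculation. The reaction as drawn is `c1c(ccc(-n2nc(C)c3c2[n:4]ccc3-c2ccc(O)c(c2)OC)c1)F.c1cc(ccc1F)[CH2:8][Br:5]>>c1(O)c(OC)cc(-c2cc[n+:4]([CH2:8]c3ccc(cc3)F)c3c2c(nn3-c2ccc(cc2)F)C)cc1.[Br-:5]`. The change drawn is a halide displacement at carbon by a pyridine-type nitrogen.

In the substrate N4 is bonded to two ring carbons. In the product N4 carries a third bond, to C8, and a formal positive charge, while bromide stands apart as an anion. N4-C8 forms and C8-Br5 breaks. What has to be known? Two things: how high the barrier stands, and how long these two bonds are at the saddle point.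

The forecaster reasoned that separating the developing charges would be costly. It expected help from the benzylic position at C8. It thought the fused pyrazole ring should make N4 a somewhat weaker nucleophile. The forecaster argued that the aryl group on the neighbouring pyrazole nitrogen should add a penalty at N4. The forecaster judged that attraction between the two large partners should lower the transition state. The forecaster concluded that one figure should stand for the balance of these effects. For the geometry, the forecaster expected C8-Br5 to be strongly stretched beyond its normal length. It expected N4-C8 to be well advanced but clearly longer than a finished bond, and it thought the nearby aryl group should keep that bond from getting too short.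

Which numbers can test this? Behind the coordinates and energies stands the neural network potential OrbMol v2. Gas-phase electronic energy is meant, measured from the separated molecules, unless noted.

How high does the barrier lie? The calculation shows a barrier of 26.1 kcal/mol. The blind guess of 16.0 kcal/mol for the barrier proved 10.1 kcal/mol too low. A single initial conformer underlies the barrier.

What must be settled next is the state of the two bonds. GFN2-xTB provided the Wiberg bond orders and the charges. The transition state carries a bond order of 0.37 for N4-C8 in the transition structure and a bond order of 0.42 for C8-Br5. And the charge between the two partners? The substrate has given up charge at the transition state, and the fluorobenzyl bromide has taken up charge at the saddle point.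

Lengths need a reference. For the breaking bond C8-Br5, that reference is the reactant. The computation gives C8-Br5 at 1.96 Å at the path's start. Next comes C8-Br5 measuring 2.63 Å at the saddle. The guess of 2.50 Å for C8-Br5 lay 0.13 Å too short.

For the forming bond N4-C8, the reference is the finished bond in the product. The structures show N4-C8 at 1.49 Å in the path's last minimum. Beside it stands N4-C8 measuring 1.96 Å in the transition state. The forecast of 2.08 Å for N4-C8 turned out 0.12 Å too long. The potential imitates ωB97M-V/def2-TZVPD.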